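`COC(=O)[c:3]1c(=O)o[cH:9][cH:6][cH:8]1.O=C[CH:4]=[CH2:7]`

Which bonds have to be made here, C3-C7 and C9-C4, and which broken? Read them from the reaction as drawn: `COC(=O)[c:3]1c(=O)o[cH:9][cH:6][cH:8]1.O=C[CH:4]=[CH2:7]>>COC(=O)[C@@:3]12C(=O)O[C@@H:9]([CH:6]=[CH:8]1)[C@H:4](C=O)[CH2:7]2`. As drawn, from left to right, this step is a Diels-Alder reaction of a 2-pyrone with an alkene.

What are the molecules? On the left you have `COC(=O)c1cccoc1=O`, a six-membered ring of five carbons and one oxygen, with a lactone carbonyl and, on the neighbouring ring carbon, a methyl ester group. Its partner is `C=CC=O`, acrolein, an aldehyde with a terminal alkene. On the right you have a single bicyclic lactone, `COC(=O)[C@]12C=C[C@H](OC1=O)[C@H](C=O)C2`.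

Now look at the reacting atoms. C3 is the ring carbon that carries the ester group, and it stands next to the lactone carbonyl. C9 lies on the other side of the ring oxygen and carries a hydrogen. In the alkene, C4 carries the aldehyde group and C7 is the methylene end. You join the ester-bearing C3 to that methylene end, which gives C3-C7, and the oxygen-bearing C9 to the aldehyde-bearing C4, which gives C9-C4.

And what is broken? No atom leaves either molecule; what is lost is the second bond of three double bonds. C4-C7 drops to a single bond, and in the ring, C3-C8 and C6-C9 each drop to a single bond. C8-C6, drawn single on the left, rises to a double bond.

On the right, C3 and C9 are the bridgeheads, and C3 is a quaternary carbon. The product is drawn with a defined configuration at C3, C9 and C4.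

The level is B3LYP-D3(BJ)/def2-SVP in the gas phase, for geometries and harmonic frequencies too; each reaction energy is the difference between the separate, relaxed molecules of the two sides: what the product side has, less what the reactant side has; throughout this class two molecules become one; free energies are for ideal gases at 298.15 K, each species at 1 atm. In electronic energy the reaction energy is -23.3 kcal/mol, in free energy -5.0 kcal/mol: this step's correction comes to +18.3 kcal/mol. The entropy term alone comes to +15.3 kcal/mol: the product is one molecule where two moved and turned freely, and that motion is now vibration; the remaining +3.0 kcal/mol of the correction comes from zero-point energy and thermal enthalpy. For the 22,021 computed steps of whatever class in which two molecules become one, the largest with 28 non-hydrogen atoms, the corrections centre on a median of +18.1 kcal/mol, with four in five between +16.1 kcal/mol and +19.7 kcal/mol; so a step of no known class is estimated by its electronic reaction energy plus 18.1 kcal/mol, with 2.0 kcal/mol as the margin. That count is mostly of cycloadditions, though, and a whole class of any kind can lie outside its margin, often at about 15 kcal/mol. Set apart as this class, 317 counted steps show a median correction of +18.8 kcal/mol, with +18.1 kcal/mol to +19.5 kcal/mol for four in five; this step's own correction lies inside that range. With the class known, add 18.8 kcal/mol to a further step's electronic reaction energy to get the one in free energy, with a margin of 0.7 kcal/mol, as far as that range reaches from the median; it is the correction's spread that the margin measures: how accurate the reaction energy is at this level is another matter. For this step the coarser estimate is -5.2 kcal/mol, the computed value -5.0 kcal/mol: 0.2 kcal/mol away, inside the coarser rule's margin of 2.0 kcal/mol. With the class's median instead, -23.3 kcal/mol plus 18.8 kcal/mol makes -4.5 kcal/mol, 0.5 kcal/mol away from the computed -5.0 kcal/mol, inside the class's margin of 0.7 kcal/mol; the nearer estimate is the coarser one.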